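`[CH:4]#[N+:5][NH-:3].C/[N:8]=[CH:2]/CCC#N`

The ring in which the bonds change holds five atoms, N3, C4, N5, N8 and C2, and they come from the two molecules of the reaction `[CH:4]#[N+:5][NH-:3].C/[N:8]=[CH:2]/CCC#N>>C[N:8]1[CH:4]=[N:5][NH:3][C@@H:2]1CCC#N`. The step drawn here, read from left to right, is a 1,3-dipolar cycloaddition of a nitrile imine to an imine. Partner A is `[CH:4]#[N+:5][NH-:3]`, which bears N3, C4 and N5, and partner B is `C/[N:8]=[CH:2]/CCC#N`, which bears C2 and N8. In partner A, C4 carries one hydrogen and is joined to N5 by a triple bond; N5 bears a formal positive charge, and its neighbour N3, which carries one hydrogen, bears a formal negative charge. In partner B, N8 carries a methyl group and is joined by a double bond to C2, which carries one hydrogen and a chain of two methylene groups ending in the cyano group. Two bonds have to form, C4-N8 and N3-C2. As drawn, C4-N5 goes from a triple bond to a double bond, and N8-C2 drops to a single bond. The cyano group stands outside the ring.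

By bond order is meant the Wiberg bond order in the IAO basis, by charge the IAO charge, at B3LYP-D3(BJ)/def2-SVP. How long are the two new contacts at the transition state, and does one of them run ahead of the other? The optimised structure has 1.96 Å for C4-N8 and 3.15 Å for N3-C2 at the transition state. At the transition state, C4-N8 is further along than N3-C2. In terms of bond order, the bond order of N3-C2 at the transition state, 0.05, is smaller than that of C4-N8, 0.39. The bonds already present in the partners stand at a C4-N5 bond order of 1.98 at the transition state, an N8-C2 bond order of 1.82 and an N5-N3 bond order of 1.47. How far has each new bond travelled? C4-N8 has covered 33% of the way to its product bond order, and N3-C2 has covered 5% of the way to its product bond order. On average the two forming bonds stand at 19% of their change in bond order. The structure has a synchronicity of 0.25 at the transition state. Where between reactant and product does this point lie? The transition state is early.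

How does the charge shift at the two atoms of the bond that has come further? N8 shows a charge of -0.26 e on N8 at the reactant end of the path, set beside a charge of -0.15 e on N8 at the transition state. C4 shows a charge of -0.22 e on C4 at the reactant end of the path, set beside a charge of -0.15 e on C4 at the transition state.

Now the energies. Energies are given in electronic energy at ωB97M-V/def2-TZVP//B3LYP-D3(BJ)/def2-SVP in the gas phase and a barrier is counted from the complex of the two partners, unless something else is named. What does it cost to bend each partner into its shape at the transition state? On this point, the electronic distortion energy of partner A at B3LYP-D3(BJ)/def2-SVP in the gas phase, 12.4 kcal/mol, is larger than that of partner B, 2.8 kcal/mol. Against that cost stands an electronic interaction energy of -13.8 kcal/mol between the two distorted partners at the transition state at B3LYP-D3(BJ)/def2-SVP in the gas phase. How high is the barrier? The calculation gives a 10.4 kcal/mol barrier in electronic energy above the complex of the two partners at ωB97M-V/def2-TZVP//B3LYP-D3(BJ)/def2-SVP in the gas phase. Where does the step end? The closed ring comes with a reaction energy of -57.7 kcal/mol in electronic energy between the minima at the two ends of the path at ωB97M-V/def2-TZVP//B3LYP-D3(BJ)/def2-SVP in the gas phase.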